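Which bonds have to be made and broken in `F[C:9](=[CH2:5])[CH:7]=[O:3].CO[C:1](OC)=[CH2:6]>>CO[C:1]1(OC)[CH2:5][C:9](F)=[CH:7][O:3][CH2:6]1`? Two bonds have to be made: C5-C1 forms, and O3-C6 forms. No bond has to be broken outright. C5-C9 drops to a single bond, C7-O3 drops to a single bond, and C1-C6 drops to a single bond. C9-C7 rises to a double bond.

Where do these bonds stand in the two reactants? One reactant holds a chain of four atoms, O3, C7, C9 and C5, with a double bond at each end of it: the aldehyde group at O3 and C7, and a methylene end at C5. Fluorine stands on C9, the chain carbon next to C5. The other reactant brings two of the reacting atoms, C1 and C6, joined by a double bond. C1 bears two methoxy groups, and C6 is a methylene end.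

Which end meets which? C5, the methylene end of the chain, bonds to C1, the carbon with the two methoxy groups. O3, the aldehyde oxygen at the other end of the chain, bonds to C6. The two inner atoms of the chain, C7 and C9, gain no new neighbour.

What does the product look like? A ring of six atoms closes, running C1, C5, C9, C7, O3, C6 and back to C1. C1 keeps both methoxy groups and is now a saturated ring carbon between the methylene groups C5 and C6. The fluorine stays on C9, and the one double bond left in the ring joins C9 to C7. O3 now links C7 to C6, so the aldehyde oxygen has become a ring oxygen.

How high is the barrier to these bond changes? No structure was relaxed in a solvent: each number there rests on single points at the gas-phase geometries and is set against the gas phase; energies are electronic, at B3LYP-D3(BJ)/def2-SVP, the barrier counted from the complex of the two partners; 0.5 kcal/mol or less counts as about the same. The calculation gives this step a barrier of 36.8 kcal/mol in the gas phase.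

In the conductor-like model acetonitrile raises the barrier by 0.6 kcal/mol and toluene raises it by 0.3 kcal/mol: the second counts as about the same as in the gas phase. In SMD acetonitrile raises the barrier by 0.7 kcal/mol and toluene raises it by 0.5 kcal/mol: the second counts as about the same as in the gas phase. For each solvent the two continuum models, the conductor-like one and SMD, give barriers within 0.5 kcal/mol of each other.

The charges are IAO charges. The labelled atoms as drawn are C1, C5, C6, C7, C9 and O3: C5-C1 and O3-C6 form at them, C9-C7 rises to a double bond, and C5-C9, C7-O3 and C1-C6 drop to single bonds. The labelled atoms bear 0.40 e less charge, whatever its sign, at the transition state than at the reactant end of the path. In every 100 steps computed alike whose labelled atoms bear over 0.10 e less charge, signs aside, at the transition state, acetonitrile in the conductor-like model lowers the barrier in 31, raises it in 33 and leaves it about the same in 36: this step belongs to the 33 with the higher barrier; in SMD acetonitrile raises this step's barrier.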